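Bonds to make and break, by atom label, as drawn: `O=C1CC[N+:9](=[CH2:2])[N-:3]1.CCC(=O)/[CH:1]=[CH:5]\C>>CCC(=O)[C@H:1]1[N:3]2C(=O)CC[N:9]2[CH2:2][C@H:5]1C`. The step drawn here, read from left to right, is a 1,3-dipolar cycloaddition of an azomethine imine to an alkene.

C2-C5 forms and N3-C1 forms; these are the two new bonds of the product side, and no bond breaks outright. C2-N9 drops to a single bond. C5-C1 drops to a single bond as well. The azomethine imine is neutral overall: a five-membered ring holding two adjacent nitrogens and an amide carbonyl. Its formal charges sit on those two ring nitrogens. N9 is positive and carries the double bond out to the methylene carbon C2; N3 is negative and is the amide nitrogen. The alkene is an open-chain ketone with its double bond between C1 and C5. C1 bears the propanoyl group and one hydrogen, and C5 bears the methyl group and one hydrogen; these two groups stand cis across the double bond as drawn. The product is a single neutral molecule with two five-membered rings that share the nitrogen-nitrogen bond. N3 and N9 have lost their formal charges. The ring closed by the new bonds runs through C1, C5, C2, N9 and N3. C1 and C5 are now stereocentres, each drawn with a defined configuration, and C2 is a ring methylene.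

In this class two molecules become one; each reaction energy is the difference between the separate, relaxed molecules of the two sides: what the product side has, less what the reactant side has; the level is B3LYP-D3(BJ)/def2-SVP in the gas phase, for geometries and harmonic frequencies too. The electronic reaction energy of this step, -41.7 kcal/mol, becomes -37.0 kcal/mol with zero-point energy: the correction amounts to +4.7 kcal/mol. Every vibration keeps some energy even at absolute zero, its zero-point energy; two molecules end as one, so free motion has turned into further vibrations, and the product side holds more zero-point energy. Class aside, over 22,029 computed steps in which two molecules become one, none larger than 28 non-hydrogen atoms, the middle one of the corrections is +4.5 kcal/mol; four in five stay between +3.4 kcal/mol and +5.6 kcal/mol; so a step of no known class is estimated by its electronic reaction energy plus 4.5 kcal/mol, with 1.1 kcal/mol as the margin. That count is mostly of cycloadditions, though, and a whole class of any kind can lie outside its margin. +4.7 kcal/mol is the median correction of 238 counted steps of this one class; four in five of them lie from +4.3 kcal/mol to +5.1 kcal/mol; the step told here stands inside that range. With the class known, add 4.7 kcal/mol to a further step's electronic reaction energy to get the one with zero-point energy, with a margin of 0.4 kcal/mol (how far that range reaches from its median); a margin here is on the correction alone, not on the reaction energy's own accuracy. The coarser rule, worked on this step, gives -37.2 kcal/mol where the calculation has -37.0 kcal/mol: 0.2 kcal/mol apart, inside the coarser rule's margin of 1.1 kcal/mol. The class's rule on this step: -41.7 kcal/mol plus 4.7 kcal/mol gives -37.0 kcal/mol, which is the computed value to the tenth; on this step the class's rule is the closer of the two.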